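`CC(C)/[CH:3]=[S+:4]/[O-:5].C/[CH:1]=[CH:2]/C(F)(F)F>>CC(C)[C@H:3]1[S:4][O:5][C@H:2](C(F)(F)F)[C@H:1]1C`

`CC(C)/[CH:3]=[S+:4]/[O-:5].C/[CH:1]=[CH:2]/c1ccoc1>>CC(C)[C@H:3]1[S:4][O:5][C@H:2](c2ccoc2)[C@H:1]1C`

Read from left to right, both reactions drawn here are of one class: each is a 1,3-dipolar cycloaddition of a sulfine (a thiocarbonyl oxide) to an alkene.

The trifluoromethyl member and the 3-furyl member share one sulfine: C3 carries an isopropyl group and a hydrogen and is double-bonded to S4, which bears a formal positive charge and is bonded to O5, which bears a formal negative charge. Each alkene partner has a double bond between C1 and C2, with its two substituents drawn trans. C1 carries a methyl group and a hydrogen in both members. In both reactions, two bonds form, C3-C1 and O5-C2, and no drawn connection between atoms breaks. C3-S4 drops to a single bond, and C1-C2 drops to a single bond. The one group that is changed sits on C2, an atom that gains a bond. In the trifluoromethyl member, it is a carbon bearing three fluorine atoms. In the 3-furyl member, it is a furan ring of four carbons and one oxygen, attached through a ring carbon one atom removed from that oxygen. Each product is a saturated five-membered ring, running C3, S4, O5, C2, C1, with no formal charges and with stereocentres drawn at C3, C2 and C1.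

No structure is optimised anew for either level: the geometries are those of B3LYP-D3(BJ)/def2-SVP; the zero of both barriers is the separated molecules; a gap is called only where it is larger than 1.0 kcal/mol; the numbers compared are electronic energies in the gas phase.

The barriers at B3LYP-D3(BJ)/def2-SVP are 9.6 kcal/mol for the trifluoromethyl member and 7.5 kcal/mol for the 3-furyl member: the two lie 2.1 kcal/mol apart, and the 3-furyl member has the lower barrier.

At B3LYP-D3(BJ)/def2-TZVP one finds a barrier of 20.1 kcal/mol for the trifluoromethyl member and of 15.6 kcal/mol for the 3-furyl member, a gap of 4.5 kcal/mol with the 3-furyl member as the lower.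

With the change of level the trifluoromethyl member's barrier moves by +10.5 kcal/mol and the 3-furyl member's by +8.1 kcal/mol: the gap (the 3-furyl member's barrier less the trifluoromethyl member's) goes from -2.1 kcal/mol to -4.5 kcal/mol and so moves by 2.4 kcal/mol.

With 436 pairs of 356 reactions of this class counted, a barrier's move has a median size of 9.1 kcal/mol, a gap's move one of 0.9 kcal/mol, and eight of ten gaps move by no more than 1.5 kcal/mol; 297 of the pairs have a gap that is called at B3LYP-D3(BJ)/def2-SVP: at B3LYP-D3(BJ)/def2-TZVP the order is kept in 243 of these, turned round in none and too close to call in 54; the count holds this pair too.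

With a further pair of the class in view, the gap at B3LYP-D3(BJ)/def2-TZVP is estimated as the gap at B3LYP-D3(BJ)/def2-SVP, plus or minus 1.5 kcal/mol in eight cases of ten; a single barrier is another matter: its median move, 9.1 kcal/mol, is at least twice the gap's, 0.9 kcal/mol; these numbers leave aside how near either level comes to the truth.

With 2.4 kcal/mol, the move of this pair's gap lies beyond the 1.5 kcal/mol that eight of ten keep; the order of the two holds, with the 3-furyl member the lower at B3LYP-D3(BJ)/def2-SVP as at B3LYP-D3(BJ)/def2-TZVP.

How often such an estimate holds was counted on some computed cases of the class; for further cases it may hold less often.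

The members are compared by their endo transition states, and the exo ones are left out. Endo and exo go by the alkene's methyl group here, and not by its trifluoromethyl or aryl group.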